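`C[C:5]1=[CH:2][C@@H:9]2[C:6](=O)[O:7][C@H:3]1[C:8](C(F)(F)F)=[CH:4]2`

The two reactants differ in one group, the one on C8: trifluoromethyl in `C[C:5]1=[CH:2][C@H:9]2[CH:4]=[C:8](C(F)(F)F)[C@@H:3]1[O:7][C:6]2=O` and dimethoxyboryl in `COB(OC)[C:8]1=[CH:4][C@@H:9]2[CH:2]=[C:5](C)[C@H:3]1[O:7][C:6]2=O`. The rest of the skeleton is the same, the methyl group on C5 included.

What happens to these structures? Both lose carbon dioxide. For the trifluoromethyl member the drawn reaction is `C[C:5]1=[CH:2][C@@H:9]2[C:6](=O)[O:7][C@H:3]1[C:8](C(F)(F)F)=[CH:4]2>>C[c:5]1[cH:2][cH:9][cH:4][c:8](C(F)(F)F)[cH:3]1.O=[C:6]=[O:7]`, and for the dimethoxyboryl member it is `COB(OC)[C:8]1=[CH:4][C@@H:9]2[CH:2]=[C:5](C)[C@H:3]1[O:7][C:6]2=O>>COB(OC)[c:8]1[cH:3][c:5](C)[cH:2][cH:9][cH:4]1.O=[C:6]=[O:7]`.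

Where does the group stand relative to the reacting atoms? Three links join C3 to C9: one through C5 and C2, one through C8 and C4, one through O7 and C6. C6 bears the carbonyl oxygen. Two bonds break, C9-C6 and C3-O7, and C6 and O7 leave as carbon dioxide. C8 carries neither of these bonds. It is bonded to C3, which loses C3-O7, and it reaches C9 only through C4. The group therefore stands next to one atom that loses a bond and further off from the other.

Two matters are open. Does a change at this position move the barrier, and in which direction? Does it touch the bond beside the group in a way that it does not touch the bond further off?

The height of the barrier comes next. What follows is electronic energy at ωB97M-V/def2-TZVP on geometries from B3LYP-D3(BJ)/def2-SVP in the gas phase wherever nothing else is named, with each barrier counted from the minimum at the reactant end of the path. For this pair, the calculation finds that from the trifluoromethyl member to the dimethoxyboryl member the barrier in electronic energy above the minimum at the reactant end of the path at ωB97M-V/def2-TZVP//B3LYP-D3(BJ)/def2-SVP in the gas phase goes down by 1.3 kcal/mol, from 20.7 kcal/mol to 19.4 kcal/mol.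

Now the transition states. Bond orders are Wiberg bond orders in the IAO basis, at B3LYP-D3(BJ)/def2-SVP. C3-O7 stands beside the group, and C9-C6 stands beyond C4. Which of the two has come further in each member? At the transition state of the trifluoromethyl member, C3-O7 is further along than C9-C6. Turning to the other group, at the transition state of the dimethoxyboryl member, C9-C6 is less advanced than C3-O7.

How far has each bond come when one member is set beside the other? The two members are about the same in the mean share of their change in bond order that the two breaking bonds have made, the share of its change in bond order that C9-C6 has made and the share of its change in bond order that C3-O7 has made, all at the transition state.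

How evenly do the two breaking bonds change in each structure? The synchronicity at the transition state of the trifluoromethyl member, 0.77, is larger than that at the transition state of the dimethoxyboryl member, 0.70.

Where does each step end, once carbon dioxide has gone and the ring of carbons remains? In the calculation, the reaction energy in electronic energy between the minima at the two ends of the path at ωB97M-V/def2-TZVP//B3LYP-D3(BJ)/def2-SVP in the gas phase for the trifluoromethyl member, -46.4 kcal/mol, is lower than that for the dimethoxyboryl member, -43.3 kcal/mol.

One further pair of barriers remains to be read. The calculation also gives the trifluoromethyl member a barrier of 16.1 kcal/mol in electronic energy above the minimum at the reactant end of the path at B3LYP-D3(BJ)/def2-SVP in the gas phase for the trifluoromethyl member. The dimethoxyboryl member comes to a barrier of 14.5 kcal/mol in electronic energy above the minimum at the reactant end of the path at B3LYP-D3(BJ)/def2-SVP in the gas phase for the dimethoxyboryl member.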